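Which bonds have to be made and broken in `C[N+:8](C)([O-:1])[CH2:2][CH2:9]CCl>>C[N:8](C)[OH:1].ClC[CH:9]=[CH2:2]`?

The step drawn here, read from left to right, is a Cope elimination. One bond has to be made, H9-O1, and two have to be broken, H9-C9 and C2-N8. The bond C9-C2 stays in place and rises to a double bond.

Let us take the reactant, `C[N+:8](C)([O-:1])[CH2:2][CH2:9]CCl`, atom by atom, beginning at the nitrogen. N8 carries four single bonds: two to methyl groups, one to O1 and one to C2. The drawing gives N8 a formal positive charge and O1 a formal negative charge, and the molecule as a whole is neutral. O1 is bonded to N8 alone and bears no hydrogen. C2 is a methylene carbon, bonded to N8, to C9 and to two hydrogens. C9 is a methylene carbon as well: it bears H9, a second hydrogen, C2 and a chloromethyl group. The chlorine stands at the end of the three-carbon chain away from N8, and neither the chlorine, nor the carbon that holds it, nor the two methyl groups on N8 stand among the bonds that change. Read along the bonds, the reacting atoms run O1, N8, C2, C9, H9.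

The loss of C2-N8 splits the reactant into two molecules. One is `C[N:8](C)[OH:1]`: its new bond is H9-O1, O1 now bears the former H9 and N8, and N8 is a neutral nitrogen with three single bonds. The other is `[CH2:2]=[CH:9]CCl`: its new feature is the double bond C9-C2, with C2 a terminal methylene end and C9 bearing one hydrogen and the chloromethyl group.

Counted from the reactant at its lowest located minimum; in this class one molecule passes through the saddle point; all at B3LYP-D3(BJ)/def2-SVP in the gas phase, the geometries and harmonic frequencies too. Vibrations keep half a quantum each even at absolute zero: the zero-point energy; its change on the way to the saddle point goes into the barrier. The barrier goes from 19.0 kcal/mol in electronic energy to 14.2 kcal/mol with zero-point energy: by -4.8 kcal/mol. Four in five of 63 counted reactions of the class show a correction from -4.8 kcal/mol to -3.5 kcal/mol, median -4.3 kcal/mol. Among these reactions a correction of -4.3 kcal/mol brought the electronic barrier to the one with zero-point energy, within a margin of 0.8 kcal/mol, in at least four cases in five. What the median correction gives here, 14.7 kcal/mol, misses the computed 14.2 kcal/mol by 0.5 kcal/mol: inside the margin.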